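Start with what is drawn. In the enal `Br[C:5](=[CH2:8])[CH:2]=[O:7]` the bromine sits on C5, which carries the methylene end C8 on one side and the aldehyde carbon C2 with its oxygen O7 on the other. In the vinyl ether `CCO[CH:9]=[CH2:1]` the ethoxy group sits on C9, and C1 is a plain methylene end. The product `CCO[C@H:9]1[CH2:1][O:7][CH:2]=[C:5](Br)[CH2:8]1` is a six-membered ring with one oxygen in it. To get there, C8-C9 forms and O7-C1 forms. C8-C5, C2-O7 and C9-C1 each drop to a single bond, and C5-C2 rises to a double bond.

The forecaster reasoned that the bromine and the carbonyl group leave the enal short of electrons, while the ethoxy group should push density toward C1. It thought that this pairing of the two partners would bring the climb below that of an all-carbon cycloaddition. For the energy released, the forecaster argued that giving up a carbonyl double bond should cost more than giving up an alkene double bond, so it expected a weaker driving force than in the all-carbon case. It thought that the new ring would still keep the step clearly favourable.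

Now the energies, with the convention stated once: what follows is electronic energy at ωB97M-V/def2-TZVP on geometries from B3LYP-D3(BJ)/def2-SVP in the gas phase wherever nothing else is named, with each barrier counted from the separated molecules. The calculation gives a barrier of 28.8 kcal/mol in electronic energy above the separated molecules at ωB97M-V/def2-TZVP//B3LYP-D3(BJ)/def2-SVP in the gas phase. On the height of the saddle point, the blind forecast of 17.0 kcal/mol for the barrier in electronic energy above the separated molecules at ωB97M-V/def2-TZVP//B3LYP-D3(BJ)/def2-SVP in the gas phase was 11.8 kcal/mol too low. The blind forecast of -22.0 kcal/mol for the reaction energy in electronic energy between the separate, relaxed molecules of the two sides at ωB97M-V/def2-TZVP//B3LYP-D3(BJ)/def2-SVP in the gas phase was 5.7 kcal/mol too high.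

That same saddle point can be quoted in other kinds of energy. With vibrations included, going from electronic energy to electronic energy with zero-point energy at B3LYP-D3(BJ)/def2-SVP in the gas phase raises the barrier, counted from the separated molecules, by 1.5 kcal/mol. Next, going from electronic energy to enthalpy at B3LYP-D3(BJ)/def2-SVP in the gas phase moves the barrier, counted from the separated molecules, by 0.8 kcal/mol, which counts as about the same. The free energy is a different matter: the computed value is a barrier of 44.1 kcal/mol in free energy (low modes after Grimme, 1 atm) above the separated molecules at ωB97M-V/def2-TZVP//B3LYP-D3(BJ)/def2-SVP in the gas phase. The standard state of a free energy says at which pressure or concentration every species is taken to be present. At the other standard state one finds a barrier of 42.2 kcal/mol in free energy (low modes after Grimme, 1 M) above the separated molecules at ωB97M-V/def2-TZVP//B3LYP-D3(BJ)/def2-SVP in the gas phase.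

The remaining choice is where the count begins. The two partners can first settle into a complex, and from that starting point the calculation has a barrier of 31.4 kcal/mol in electronic energy above the complex of the two partners at ωB97M-V/def2-TZVP//B3LYP-D3(BJ)/def2-SVP in the gas phase.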